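Drawn as `C/[CH:7]=[CH:4]/[CH:3]=[CH:8]\[C:1](C(F)F)=[C:9]=O>>C[C@@H:7]1[CH:4]=[CH:3][CH:8]=[C:1](C(F)F)[C:9]1=O`, the reaction has one bond to make, C9-C7, and none to break outright. The reactant is an open chain with a ketene unit at one end, where C9 bears the oxygen and has a double bond to C1. C1 carries a difluoromethyl group and is bonded to C8, where a diene of C8, C3, C4 and C7 begins. The double bond between C8 and C3 is drawn Z, the one between C4 and C7 is drawn E, and C7, the end carbon of the diene, carries a methyl group and one hydrogen. As C9 and C7 join, the double bonds of the chain shift: C9-C1, C8-C3 and C4-C7 each drop to a single bond, and C1-C8 and C3-C4 each rise to a double bond. The product is a ketone with a new six-membered carbon ring. In it C7 is a saturated stereocentre, C9 is the ring's carbonyl carbon, and C1 is a doubly bonded ring carbon.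

The numbers of 33 reactions of our own computing, each, as drawn, a six-electron ring closure of a dienylketene to a cyclohexa-2,4-dienone, stand together on a card (a summary in numbers, counted over reactions of one class) of this reaction's class; these reactions all start from a dienylketene with an (E) methyl group on the diene's end carbon and a group on the ketene's outer carbon. At ωB97M-V/def2-TZVP//B3LYP-D3(BJ)/def2-SVP in the gas phase, all energies are electronic; a barrier counts from the minimum at the reactant end of the path. The card's barriers have a median of 8.9 kcal/mol; eight of ten lie between 4.7 kcal/mol and 10.9 kcal/mol. For a member left out, the estimate by the others' median lies 1.6 kcal/mol from its calculated barrier on the mean; it comes within two kcal/mol for 67% of the members. The card's estimate for this reaction, made without it, comes to 8.9 kcal/mol. The barrier that the calculation finds for this reaction is 9.5 kcal/mol. Against the card's middle eight tenths this barrier lies inside the span. The estimate is 0.6 kcal/mol too low; this miss is smaller than the card's mean error, 1.6 kcal/mol. At the saddle point, in eight of ten of the card's reactions C9-C7 measures between 2.16 Å and 2.32 Å; the card's estimate is 2.23 Å, the calculated length 2.20 Å.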